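`C[C:2]1=[CH:1]C[CH:3]=[CH:8]1.FC(F)(F)[CH:9]=[O:5]`

Both reactions start from the same diene, `C[C:2]1=[CH:1]C[CH:3]=[CH:8]1`, a five-membered ring that carries a methyl group on C2, and both bring it to an aldehyde whose carbonyl group is C9-O5. In each case C1-C9 forms and C3-O5 forms, C2-C8 rises to a double bond, and C1-C2, C3-C8 and C9-O5 drop to single bonds. The reacting atoms make a ring of six atoms at the transition state, and the arrangement is endo in both members. The product is in each case a bicyclic ether with O5 as one of its bridging atoms.

What is changed is the group on C9. The trifluoromethyl member uses `[O:5]=[CH:9]C(F)(F)F`, the methyl member `C[CH:9]=[O:5]`. C9 is itself a reacting atom: it takes up the new bond to C1 and is joined to O5. How high is the barrier in each member? How far has each new bond come at the transition state? Where does the step end?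

For the energies, energies are given in electronic energy at ωB97M-V/def2-TZVP//B3LYP-D3(BJ)/def2-SVP in the gas phase, unless something else is named, and a barrier is counted from the separated molecules. According to the calculation, going from the methyl member to the trifluoromethyl member lowers the barrier in electronic energy above the separated molecules at ωB97M-V/def2-TZVP//B3LYP-D3(BJ)/def2-SVP in the gas phase by 12.0 kcal/mol, from 20.4 kcal/mol to 8.4 kcal/mol.

Next come the two transition states, bond by bond, and for this bond orders are Wiberg bond orders in the IAO basis, at B3LYP-D3(BJ)/def2-SVP. The varied group stands on C9. The bond to ask about at once is C1-C9, and here the share of its change in bond order that C1-C9 has made at the transition state of the methyl member, 54%, and that at the transition state of the trifluoromethyl member, 52%, are about the same. The other new bond, C3-O5, ends at the oxygen atom that is attached to C9; for this bond the share of its change in bond order that C3-O5 has made at the transition state of the methyl member, 36%, is larger than that at the transition state of the trifluoromethyl member, 28%. Which of the two new bonds has come further within each member? In the optimised saddle point of the one, C1-C9 is further along than C3-O5 at the transition state of the trifluoromethyl member, and in that of the other, C1-C9 is further along than C3-O5 at the transition state of the methyl member. How evenly do all the bonds change? The computed measure is the synchronicity: the synchronicity at the transition state of the methyl member, 0.81, is larger than that at the transition state of the trifluoromethyl member, 0.70. Averaging over the new bonds, on average the two forming bonds stand at 40% of their change in bond order at the transition state of the trifluoromethyl member, while on average the two forming bonds stand at 45% of their change in bond order at the transition state of the methyl member. As to the place on the path, the transition state is central in both members.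

The end of the step remains to be asked about: the reaction energy in electronic energy between the separate, relaxed molecules of the two sides at ωB97M-V/def2-TZVP//B3LYP-D3(BJ)/def2-SVP in the gas phase for the trifluoromethyl member, -21.7 kcal/mol, is lower than that for the methyl member, -11.9 kcal/mol. The geometries were optimised with a different method, and the barriers can be read there too: the barrier in electronic energy above the separated molecules at B3LYP-D3(BJ)/def2-SVP in the gas phase for the methyl member, 16.9 kcal/mol, is higher than that for the trifluoromethyl member, 3.8 kcal/mol.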